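`Fc1c(F)c(F)c([C:6]([CH2:5][O:4][CH:8]=[CH2:1])=[CH2:9])c(F)c1F`

A pentafluorophenyl ring sits on C6, the middle carbon of the allyl part, in this step: `Fc1c(F)c(F)c([C:6]([CH2:5][O:4][CH:8]=[CH2:1])=[CH2:9])c(F)c1F>>Fc1c(F)c(F)c([C:6](=[CH2:5])[CH2:9][CH2:1][CH:8]=[O:4])c(F)c1F`. C5 is a methylene group joined to O4, and O4 carries the vinyl carbons C8 and C1. Only hydrogens sit on C1 and C9, the two ends that must join. The new bond C1-C9 forms and O4-C5 breaks. C8-O4 and C5-C6 each rise to a double bond, while C1-C8 and C6-C9 each drop to a single bond. At the saddle point the reacting atoms form a ring of six atoms, in a chair.

As drawn, from left to right, this step is a Claisen-type [3,3]-sigmatropic rearrangement of an allyl vinyl or allyl aryl ether, sulfide or amine.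

The forecaster reasoned that the swap of a carbon-carbon double bond for a carbon-oxygen double bond would drive the step, along with a strong carbon-carbon single bond taking the place of a weaker carbon-oxygen one. The forecaster argued that the ring would stay conjugated with an alkene on both sides of the arrow, so the reaction energy should stay close to that of the unsubstituted parent. It expected little direct influence from the ring on the bonds that break and form, with C6 as the node-like central atom. The barrier should then come out only marginally under that of the parent.

Now for the climb itself: unless something else is named, barriers are counted from the reactant at its lowest located minimum and given in electronic energy, in the gas phase, at ωB97M-V/def2-TZVP//B3LYP-D3(BJ)/def2-SVP. The calculation arrives at a 32.6 kcal/mol barrier at ωB97M-V/def2-TZVP//B3LYP-D3(BJ)/def2-SVP in the gas phase, in electronic energy, above the reactant at its lowest located minimum. The blind forecast of 28.0 kcal/mol for the barrier in electronic energy above the reactant at its lowest located minimum at ωB97M-V/def2-TZVP//B3LYP-D3(BJ)/def2-SVP in the gas phase came out 4.6 kcal/mol too low.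

A chemist choosing a method will want to see the same structures at other levels. With the saddle point and the minima on both sides kept as optimised at B3LYP-D3(BJ)/def2-SVP, the barrier in electronic energy above the reactant at its lowest located minimum in the gas phase comes to 28.1 kcal/mol at B3LYP-D3(BJ)/def2-SVP, 28.8 kcal/mol at PBE0-D3(BJ)/def2-TZVP, 34.0 kcal/mol at ωB97X-D/def2-SVP and 32.6 kcal/mol at ωB97M-V/def2-TZVP. Take the shifts one by one. Set against B3LYP-D3(BJ)/def2-SVP, PBE0-D3(BJ)/def2-TZVP//B3LYP-D3(BJ)/def2-SVP moves the barrier, counted from the reactant at its lowest located minimum, by 0.7 kcal/mol: the two values count as about the same; both barriers are in electronic energy in the gas phase. Next, set against B3LYP-D3(BJ)/def2-SVP, ωB97X-D/def2-SVP//B3LYP-D3(BJ)/def2-SVP raises the barrier, counted from the reactant at its lowest located minimum, by 5.9 kcal/mol; both barriers are in electronic energy in the gas phase.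

The step leads to the aldehyde `C=C(CCC=O)c1c(F)c(F)c(F)c(F)c1F`. The path ends at a reaction energy of -22.2 kcal/mol at ωB97M-V/def2-TZVP//B3LYP-D3(BJ)/def2-SVP in the gas phase, in electronic energy, between the minima at the two ends of the path. The geometry's own level gives a reaction energy of -21.6 kcal/mol at B3LYP-D3(BJ)/def2-SVP in the gas phase, in electronic energy, between the minima at the two ends of the path. The calculation also reports a reaction energy of -18.6 kcal/mol at ωB97M-V/def2-TZVP//B3LYP-D3(BJ)/def2-SVP in the gas phase, in electronic energy, between the reactant and the product, each at its lowest located minimum. The blind forecast of -19.0 kcal/mol for the reaction energy in electronic energy between the reactant and the product, each at its lowest located minimum at ωB97M-V/def2-TZVP//B3LYP-D3(BJ)/def2-SVP in the gas phase came out 0.4 kcal/mol too low, which counts as a hit.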